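In `C[C:5](=O)[OH:4].C[CH:9]=[CH2:2]>>C[C:5](=O)[CH2:2][C@H:9](C)[OH:4]`, the bonds C5-C2 and O4-C9 have to be made and the bond C5-O4 has to be broken. A carbon-carbon bond forms, a carbon-oxygen bond forms, a carbon-oxygen bond breaks and a carbon-carbon double bond becomes a single bond: this pattern the step shares with the other members of its class, steps that start from two molecules, all from a public data set, all recomputed alike. Membership goes by the changing bonds and by which of them share an atom, not by what else the molecules bear; the largest member has 10 non-hydrogen atoms. One reactant is acetic acid, `C[C:5](=O)[OH:4]`. Its carboxyl carbon C5 bears a methyl group, a doubly bonded oxygen and the hydroxyl oxygen O4, and O4 bears one hydrogen. The other reactant is propene, `C[CH:9]=[CH2:2]`. Its double bond joins C9, which bears a methyl group and one hydrogen, to the methylene end C2, which bears two hydrogens. The acetyl part of the acid, C5 with its methyl group and its doubly bonded oxygen, goes to C2, and the hydroxyl part, O4 with its hydrogen, goes to C9: the two fragments of the acid add across the double bond of propene. C9-C2 drops to a single bond. The reacting atoms C5, O4, C9 and C2 form a ring of four atoms at the saddle point. In the product, `C[C:5](=O)[CH2:2][C@H:9](C)[OH:4]`, a hydroxy ketone, C5 is the ketone carbon, C2 a methylene group between C5 and C9, and C9 a stereocentre bearing the hydroxyl oxygen O4, its methyl group and one hydrogen. Barriers from the separated molecules, in electronic energy, in the gas phase, on geometries optimised at B3LYP-D3(BJ)/def2-SVP. From B3LYP-D3(BJ)/def2-SVP to ωB97M-V/def2-TZVP this step's barrier goes from 56.3 kcal/mol to 59.9 kcal/mol: by +3.6 kcal/mol. The 179 steps of its class computed alike show +5.3 kcal/mol in the median for that change, eight of ten between +2.7 kcal/mol and +9.2 kcal/mol: this step lies inside that span. For a next step of this class computed alike, add the class's median to its barrier at B3LYP-D3(BJ)/def2-SVP and allow 3.9 kcal/mol either way for the barrier at ωB97M-V/def2-TZVP: the sum lay that near in eight of ten or more of the steps counted. If nothing is added, this step's barrier at B3LYP-D3(BJ)/def2-SVP is 3.6 kcal/mol off the one at ωB97M-V/def2-TZVP; the class's median added gives a sum of 61.6 kcal/mol, 1.7 kcal/mol away: within the allowance. This step is one of the 179 steps counted.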